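Let us start with what is drawn. The azide `N#CC[N:1]=[N+:7]=[N-:6]` carries a cyanomethyl group on N1, and N6 is its free terminal nitrogen, with N7 between them. The alkene `[CH2:5]=[C:8](C)NC(C)=O` has a bare methylene end at C5, while C8 bears both a methyl group and the acetamido nitrogen. Two bonds form, N1-C5 and N6-C8, and the reacting atoms close a ring of five at the transition state. The product is `CC(=O)N[C@:8]1(C)[CH2:5][N:1](CC#N)[N:7]=[N:6]1`, with a ring carbon C8 that holds four non-hydrogen neighbours.

How high is the climb, judged from the structures alone? The forecaster reasoned that the acetamido nitrogen pushes electron density toward C5. It reasoned that the cyanomethyl group pulls density away from the azide. This pairing should bring the barrier down against a plain pair of partners. The forecaster thought that building the fully substituted C8 would push it back up, and that some amide conjugation would be given up in the ring. For the reaction energy, the forecaster argued that trading two pi bonds for two sigma bonds should release a good deal of energy, and that the lost conjugation would trim it.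

Now we need a convention: unless something else is named, an energy here is an electronic energy at ωB97M-V/def2-TZVP on geometries from B3LYP-D3(BJ)/def2-SVP in the gas phase, and a barrier is counted from the separated molecules. For this saddle point we then write a barrier of 17.4 kcal/mol in electronic energy above the separated molecules at ωB97M-V/def2-TZVP//B3LYP-D3(BJ)/def2-SVP in the gas phase. On the barrier, the blind forecast of 16.0 kcal/mol for the barrier in electronic energy above the separated molecules at ωB97M-V/def2-TZVP//B3LYP-D3(BJ)/def2-SVP in the gas phase came out 1.4 kcal/mol too low, which counts as a hit. The two sides of the equation are linked by a -35.5 kcal/mol reaction energy in electronic energy between the separate, relaxed molecules of the two sides at ωB97M-V/def2-TZVP//B3LYP-D3(BJ)/def2-SVP in the gas phase. The blind forecast of -30.0 kcal/mol for the reaction energy in electronic energy between the separate, relaxed molecules of the two sides at ωB97M-V/def2-TZVP//B3LYP-D3(BJ)/def2-SVP in the gas phase came out 5.5 kcal/mol too high.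

That was one kind of energy, so let us walk through the others. With vibrations at rest included, going from electronic energy to electronic energy with zero-point energy at B3LYP-D3(BJ)/def2-SVP in the gas phase raises the barrier, counted from the separated molecules, by 1.2 kcal/mol. One column on, going from electronic energy to enthalpy at B3LYP-D3(BJ)/def2-SVP in the gas phase moves the barrier, counted from the separated molecules, by 0.6 kcal/mol, which counts as about the same. The free energy of activation is the free-energy difference between the saddle point and the chosen starting state, the quantity that enters a rate expression. Here going from electronic energy to free energy (harmonic, 1 atm) at B3LYP-D3(BJ)/def2-SVP in the gas phase raises the barrier, counted from the separated molecules, by 15.3 kcal/mol. With the low modes treated and the standard state changed, we arrive at a barrier of 30.8 kcal/mol in free energy (low modes after Grimme, 1 M) above the separated molecules at ωB97M-V/def2-TZVP//B3LYP-D3(BJ)/def2-SVP in the gas phase.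

Where do we start counting? The two partners can also form a complex, and from that zero we get a barrier of 27.4 kcal/mol in electronic energy above the complex of the two partners at ωB97M-V/def2-TZVP//B3LYP-D3(BJ)/def2-SVP in the gas phase.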